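`COC(OC)/[C:5](=[CH:9]/[CH-:2][N+:10]#[C:4]C)[CH3:6]`

How high is the barrier for this hydrogen move, and what else changes when the group on C5 is swapped?

Take the drawn step `COC(OC)/[C:5](=[CH:9]/[CH-:2][N+:10]#[C:4]C)[CH3:6]>>COC(OC)[C:5](/[CH:9]=[CH:2]\[N:10]=[CH:4]\C)=[CH2:6]`: the bond to make is H6-C4 and the bond to break is H6-C6. Now read along the chain. C6 carries three hydrogens in the reactant, H6 among them, and it carries two in the product. C4 carries no hydrogen in the reactant and carries the former H6 in the product. Between those two carbons lie C5, C9, C2 and a nitrogen, and the bonds along that stretch change as drawn. C6-C5 rises to a double bond. C5-C9 drops to a single bond. C9-C2 rises to a double bond. The carbon-nitrogen triple bond at the other end of the chain is drawn as a double bond in the product, and the formal plus on the nitrogen and the formal minus on C2 are gone.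

All four members make this same change. What differs is the group on C5, and you have already met the dimethoxymethyl member above. The other three reactants are the ethyl member `C[C:4]#[N+:10][CH-:2]/[CH:9]=[C:5](\[CH3:6])CC`, the methoxycarbonyl member `C[C:4]#[N+][CH-:2]/[CH:9]=[C:5](\[CH3:6])C(=O)OC` and the phenoxy member `C[C:4]#[N+:10][CH-:2]/[CH:9]=[C:5](\[CH3:6])Oc1ccccc1`. In each of them C5 is bonded directly to C6, the carbon that gives up H6, and the group stands on neither carbon that exchanges H6. Sorted by the atom bound to C5, the groups fall into two sets. The dimethoxymethyl, ethyl and methoxycarbonyl groups join C5 through carbon, and the phenoxy group joins it through oxygen, which in turn carries a ring of six carbons. Within the carbon set, the joining carbon bears two oxygens in the dimethoxymethyl group, two in the methoxycarbonyl group, one of them double-bonded, and none in the ethyl group.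

Two questions are open at this point. Do the barriers separate these sets? And how do the two ends of each path stand against each other?

Let us put numbers on it. Unless something else is named, barriers are counted from the minimum at the reactant end of the path and given in electronic energy, in the gas phase, at ωB97M-V/def2-TZVP//B3LYP-D3(BJ)/def2-SVP. Computed, the four members stand in rising order of the barrier in electronic energy above the minimum at the reactant end of the path at ωB97M-V/def2-TZVP//B3LYP-D3(BJ)/def2-SVP in the gas phase: the phenoxy member, 13.2 kcal/mol, and the methoxycarbonyl member, 13.3 kcal/mol, and the ethyl member, 13.9 kcal/mol, and the dimethoxymethyl member, 14.1 kcal/mol, about the same. Those four barriers span a range of 0.9 kcal/mol between the lowest and the highest value of the barrier in electronic energy above the minimum at the reactant end of the path at ωB97M-V/def2-TZVP//B3LYP-D3(BJ)/def2-SVP in the gas phase in the series.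

Now the other end of the path. The two minima of each path put the members in rising order of the reaction energy in electronic energy between the minima at the two ends of the path at ωB97M-V/def2-TZVP//B3LYP-D3(BJ)/def2-SVP in the gas phase: the phenoxy member, -24.8 kcal/mol, and the ethyl member, -24.1 kcal/mol, about the same; the dimethoxymethyl member, -22.7 kcal/mol; the methoxycarbonyl member, -20.7 kcal/mol.

Then the saddle point itself, and for that we need a measure of bonding: the bond orders are of Wiberg's kind, in the IAO basis, at B3LYP-D3(BJ)/def2-SVP. How far has each bond to H6 come at the transition state? H6-C4 has made 44% of its change in bond order at the transition state of the dimethoxymethyl member, and H6-C6 has made 45% of its change in bond order. Is one of the pair out in front there? H6-C6 and H6-C4 are about equally far along at the transition state of the dimethoxymethyl member. What of the group joined through oxygen? H6-C4 has made 41% of its change in bond order at the transition state of the phenoxy member, and H6-C6 has made 42% of its change in bond order. The remaining two members can be read from the pair as one figure: on average the two forming and breaking bonds stand at 43% of their change in bond order at the transition state of the ethyl member, and on average the two forming and breaking bonds stand at 43% of their change in bond order at the transition state of the methoxycarbonyl member.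

How evenly do the two bonds change? The calculation finds a synchronicity of 0.98 at the transition state of the dimethoxymethyl member and a synchronicity of 0.98 at the transition state of the methoxycarbonyl member. Beside them stand a synchronicity of 0.99 at the transition state of the ethyl member and a synchronicity of 0.99 at the transition state of the phenoxy member.

Where on the path does the saddle point stand in this series? The transition state is central in all four members.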